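`[CH:9]#[N+:3][S-:1].C1C[C:7](=[O:4])C1`

Which bonds have to be made and broken between C9, O4, S1 and C7 in `[CH:9]#[N+:3][S-:1].C1C[C:7](=[O:4])C1>>C1C[C:7]2(C1)[S:1][N:3]=[CH:9][O:4]2`?

The step drawn here, read from left to right, is a 1,3-dipolar cycloaddition of a nitrile sulfide to a carbonyl group.

Two bonds form, C9-O4 and S1-C7. Each joins an atom of one starting molecule to an atom of the other: C9 and S1 stand in the nitrile sulfide, O4 and C7 in the ketone. As drawn, no bond breaks outright. C9-N3, a triple bond on the left, drops to a double bond. O4-C7, a double bond on the left, drops to a single bond.

What does the nitrile sulfide consist of? In `[CH:9]#[N+:3][S-:1]` three heavy atoms form an open chain, with N3 in the middle. C9 carries one hydrogen and nothing else beyond its triple bond. N3 bears a formal positive charge. S1 bears a formal negative charge and is bonded to N3 alone. The two atoms that take new bonds are the two ends of this chain.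

What does the partner offer? The molecule `C1C[C:7](=[O:4])C1` is cyclobutanone, a four-membered ring of carbon atoms. C7 is the ring carbon that bears O4, and the other three ring atoms are methylene groups. C7 carries no hydrogen, and O4 is bonded to C7 alone.

What is new in the product? In `C1C[C:7]2(C1)[S:1][N:3]=[CH:9][O:4]2` a five-membered ring has closed through C9, N3, S1, C7 and O4. C7 now bears S1 and O4 and stands in both rings, the new one and the four-membered one. C9 now bears O4 beside its hydrogen. The formal charges are gone.

B3LYP-D3(BJ)/def2-SVP, gas phase, for energies, geometries and harmonic frequencies alike; in this class two molecules meet at the saddle point, and both barriers count from the separated molecules. The energy that vibrations keep at absolute zero, the zero-point energy, differs between starting point and saddle point: that difference is added. A correction of +1.9 kcal/mol leads from 6.5 kcal/mol in electronic energy to 8.4 kcal/mol with zero-point energy. 42 reactions of the class are counted: their median correction is +1.2 kcal/mol, and four of five run from +0.9 kcal/mol to +1.8 kcal/mol. For a further reaction of the class: its electronic barrier plus 1.2 kcal/mol, margin 0.6 kcal/mol: enough in at least four of five counted reactions. Here: 6.5 kcal/mol plus 1.2 kcal/mol makes 7.7 kcal/mol, against 8.4 kcal/mol computed: 0.7 kcal/mol apart, outside the margin.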